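Start with the groups on the reacting atoms, read off the drawing: `C/[N+:9]([CH2-:4])=[CH:5]/C.CC[C:2]#[C:6]C>>CC[C:2]1=[C:6](C)[C@@H:5](C)[N:9](C)[CH2:4]1`. The step drawn here, read from left to right, is a 1,3-dipolar cycloaddition of an azomethine ylide to an alkyne.

In the ylide, N9 carries a methyl group and the formal positive charge. One neighbour, C4, is a methylene end with the formal negative charge. The other neighbour, C5, carries one hydrogen and a methyl group and is joined to N9 by a double bond. The alkyne has different groups at its two ends: C2 carries an ethyl group, C6 a methyl group, and C6-C2 is the triple bond. Two bonds form. C5-C6 joins the methyl-bearing carbon of the ylide to the methyl-bearing carbon of the alkyne, and C4-C2 joins the methylene end to the ethyl-bearing carbon. C5-N9 drops to a single bond, and C6-C2 is a double bond in the product. At the transition state the reacting atoms C2, C4, C5, C6 and N9 form a ring of five atoms. New in the product `CC[C:2]1=[C:6](C)[C@@H:5](C)[N:9](C)[CH2:4]1` is a neutral five-membered ring, in which C5 is a stereocentre bearing its hydrogen and methyl group and C4 is a ring methylene.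

B3LYP-D3(BJ)/def2-SVP for energies, geometries and harmonic frequencies alike, ideal gases at 298.15 K and 1 atm each; in this class two molecules meet at the saddle point, and barriers count from the separated molecules. Three terms lead from the electronic barrier to the free energy of activation: zero-point energy, thermal enthalpy, and minus the temperature times the entropy, each as a change. This step shows 2.1 kcal/mol as electronic barrier and 18.1 kcal/mol in free energy, hence a correction of +16.0 kcal/mol. +14.9 kcal/mol is the entropy term by itself: where two molecules moved and turned freely, one unit does so at the saddle point, and the rest has become vibration. In the 209 steps counted for this class the median correction is +13.2 kcal/mol, four in five from +11.9 kcal/mol to +15.4 kcal/mol; this step's correction lies over that range. A margin of 2.2 kcal/mol around the electronic barrier plus 13.2 kcal/mol took in at least four in five of these steps: keep it for a further step. On this step the rule predicts 15.3 kcal/mol, the calculation finds 18.1 kcal/mol, 2.8 kcal/mol away, outside the margin.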